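I start with the reactant, `C[C:8]1=[C:9](C(F)(F)F)[CH2:2][C:3](=[O:4])[CH2:5]1`. Five atoms form its ring: C8, C9, C2, C3 and C5. C8 carries a methyl group. C9 carries the trifluoromethyl group. C8 and C9 share the ring's double bond. C3 is the carbonyl carbon, with O4 on it. C2 and C5 are methylene carbons, and each is bonded to C3. C2 is also bonded to C9. C5 is also bonded to C8.

Now the step as drawn: `C[C:8]1=[C:9](C(F)(F)F)[CH2:2][C:3](=[O:4])[CH2:5]1>>C[C:8]([C:9](C(F)(F)F)=[CH2:2])=[CH2:5].[C-:3]#[O+:4]`.

The step drawn here, read from left to right, is a cheletropic loss of carbon monoxide from a cyclic ketone to a diene.

I count the changes. Two bonds break: C2-C3 and C5-C3. C3 leaves with O4, and C3-O4 rises to a triple bond. C2-C9 rises to a double bond. C8-C5 rises to a double bond. C9-C8 drops to a single bond. That leaves the diene `C=C(C)C(=C)C(F)(F)F` and `[C-]#[O+]`.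

Three things are open for me. How high is the saddle point of this step? How far does that number differ from one level to another? What is the reaction energy at each level? I commit to no answer yet.

The saddle point and the minima on both sides were optimised at B3LYP-D3(BJ)/def2-SVP. Every other level here is a single point on those structures.

The level is B3LYP-D3(BJ)/def2-SVP in the gas phase and the energies are given in electronic energy, unless something else is named; a barrier is counted from the reactant at its lowest located minimum.

I take the shifts before the barriers. I begin with a change of functional and basis set at once: in electronic energy in the gas phase, the change from B3LYP-D3(BJ)/def2-SVP to M06-2X/6-31G(d)//B3LYP-D3(BJ)/def2-SVP moves the barrier, counted from the reactant at its lowest located minimum, by 0.5 kcal/mol, which counts as about the same. Next I keep the basis set and change the functional: in electronic energy in the gas phase, the change from B3LYP-D3(BJ)/def2-SVP to PBE0-D3(BJ)/def2-SVP//B3LYP-D3(BJ)/def2-SVP raises the barrier, counted from the reactant at its lowest located minimum, by 7.3 kcal/mol.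

Two levels remain. They share a functional and differ in basis set. With the one basis set, in electronic energy in the gas phase, the change from B3LYP-D3(BJ)/def2-SVP to ωB97X-D/6-311+G(d,p)//B3LYP-D3(BJ)/def2-SVP raises the barrier, counted from the reactant at its lowest located minimum, by 5.1 kcal/mol. With the other, in electronic energy in the gas phase, the change from B3LYP-D3(BJ)/def2-SVP to ωB97X-D/def2-TZVP//B3LYP-D3(BJ)/def2-SVP raises the barrier, counted from the reactant at its lowest located minimum, by 4.8 kcal/mol.

Now the heights themselves, in that same order, with the geometry's own level at the head. Keeping the structures of the saddle point and of the minima on both sides as B3LYP-D3(BJ)/def2-SVP gave them, the barrier in electronic energy above the reactant at its lowest located minimum in the gas phase is 55.1 kcal/mol at B3LYP-D3(BJ)/def2-SVP, 55.6 kcal/mol at M06-2X/6-31G(d), 62.5 kcal/mol at PBE0-D3(BJ)/def2-SVP, 60.2 kcal/mol at ωB97X-D/6-311+G(d,p) and 59.9 kcal/mol at ωB97X-D/def2-TZVP.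

One question is left: what separates the ring from the diene and carbon monoxide once they stand apart?

Taking the same order, the step comes with a reaction energy of 32.1 kcal/mol in electronic energy between the separate, relaxed molecules of the two sides at B3LYP-D3(BJ)/def2-SVP in the gas phase. Next stands a reaction energy of 29.3 kcal/mol in electronic energy between the separate, relaxed molecules of the two sides at M06-2X/6-31G(d)//B3LYP-D3(BJ)/def2-SVP in the gas phase. Then I have a reaction energy of 42.8 kcal/mol in electronic energy between the separate, relaxed molecules of the two sides at PBE0-D3(BJ)/def2-SVP//B3LYP-D3(BJ)/def2-SVP in the gas phase. After that comes a reaction energy of 31.4 kcal/mol in electronic energy between the separate, relaxed molecules of the two sides at ωB97X-D/6-311+G(d,p)//B3LYP-D3(BJ)/def2-SVP in the gas phase. Closing the list, I write down a reaction energy of 30.3 kcal/mol in electronic energy between the separate, relaxed molecules of the two sides at ωB97X-D/def2-TZVP//B3LYP-D3(BJ)/def2-SVP in the gas phase.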